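The groups on the reacting atoms can be read off the reaction as drawn: `CC(C)=C[C@@H]1OC(=O)[C@H](/C=C/C/C(C)=C/CCC2=CC(=O)OC2)[C@@H]1[OH:7].CC(C)[C:4](=O)[n+:6]1ccc(N2CCCC2)cc1.CC(C)[C:8](=O)[O-:1]>>CC(C)=C[C@@H]1OC(=O)[C@H](/C=C/C/C(C)=C/CCC2=CC(=O)OC2)[C@@H]1[O:7][C:4](=O)C(C)C.CC(C)[C:8](=O)[OH:1].c1c[n:6]ccc1N1CCCC1`. O7 is the oxygen of a secondary hydroxyl group on the saturated lactone ring of the substrate, and it carries H7. The ring carbon that holds O7 lies between two ring carbons, and each of these carries a side chain with a carbon-carbon double bond. C4 is the carbonyl carbon of an isobutyryl group and is bonded to N6, the positively charged nitrogen of a pyridine ring with a pyrrolidine ring at the position opposite N6. O1 is the negatively charged oxygen of the isobutyrate, and C8 is its carboxylate carbon. O7-C4 forms and H7-O1 forms, while C4-N6 breaks and O7-H7 breaks. The step is an acyl transfer from an acyl pyridinium ion to an alcohol, with a carboxylate taking the proton.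

The forecaster was given the structures, the changing bonds, the method and the questions, but no number. From the structures one would expect a tight ion pair in the gas phase, with the carboxylate placed to accept the proton. The forecaster reasoned that part of the stabilisation of this pair should be lost, because the charges should neutralise only late. The forecaster argued that the overall change should be downhill, and that the secondary hydroxyl group and the branched isobutyryl group should each add to the barrier. The forecaster mistakenly judged that the electron-donating pyrrolidino group should make the pyridine a good leaving group (such a donor in fact makes it a poorer one), so it expected C4-N6 to be clearly stretched at the saddle point. The forecaster reasoned that a carboxylate in the gas phase should be strongly basic, so it expected H7-O1 to be only slightly longer than a normal hydroxyl bond.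

The bonds that break measure a C4-N6 distance of 1.48 Å at the reactant end and an O7-H7 distance of 1.01 Å at the reactant end. The saddle point shows lengths of 2.00 Å for O7-C4 and 1.20 Å for H7-O1 and 1.54 Å for C4-N6 and 1.22 Å for O7-H7. The guess of 1.72 Å for C4-N6 ended up 0.18 Å too long. On the side of the proton, the forecast of 1.08 Å for H7-O1 came out 0.12 Å too short.

The Wiberg bond orders were computed with GFN2-xTB. Around H7 the computation gives O7-H7 with a bond order of 0.38 at the saddle and H7-O1 with a bond order of 0.45. Around C4 the same structure has O7-C4 with a bond order of 0.31 and C4-N6 with a bond order of 0.81. The isobutyrate contributes C8-O1 with a bond order of 1.28. The new bonds come to an O7-C4 distance of 1.37 Å at the end of the path and an H7-O1 distance of 0.98 Å in the path's last minimum.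

How high is the step? Gas-phase electronic energy is meant, measured from the path's first minimum; at the reactant end the molecules lie together as a single complex. A neural network potential named OrbMol v2 supplied both geometries and energies. The potential stands in for ωB97M-V/def2-TZVPD. Electronic energies were corrected by a small network taught on related steps at the potential's target DFT level. This step has an activation barrier of 10.6 kcal/mol. The blind guess of 13.0 kcal/mol for the barrier ended up 2.4 kcal/mol too high. The reaction comes with a -13.9 kcal/mol reaction energy, from start to end of the path, with the products together as one complex. The barrier counts from a single arrangement and conformer of the partners, and a lower one may exist. Zero-point energy is not part of the electronic energies, while a hydrogen moves in this step. The drawing leaves out a hydrogen bond from H7 to a carboxylate oxygen of the isobutyrate (one bond from C8), present at the start. The path ends with the pyridine off the carbon, and a shallow adduct in between cannot be ruled out at the reference level.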